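`C[C:8]#[N+:2][O-:1].COB(OC)[C:5]#[CH:4]>>COB(OC)[c:5]1[o:1][n:2][c:8](C)[cH:4]1`

`Br[C:8]#[N+:2][O-:1].COB(OC)[C:5]#[CH:4]>>COB(OC)[c:5]1[o:1][n:2][c:8](Br)[cH:4]1`

The two reactions drawn here belong to one class: read from left to right, each is a 1,3-dipolar cycloaddition of a nitrile oxide to an alkyne.

The single change between the two structures is the group on C8: a methyl group in the methyl member, a bromine atom in the bromo member. In both members C8 is the carbon of the nitrile oxide, joined by a triple bond to N2, which carries a positive formal charge and bears O1, the oxygen with a negative formal charge. The other molecule is the same in both members: the dimethyl ester of ethynylboronic acid, a terminal alkyne whose triple bond joins C4, which carries hydrogen, to C5, which carries boron with its two methoxy groups. Two bonds form, C8-C4 and O1-C5, and no bond breaks as drawn. The triple bonds C8-N2 and C4-C5 become double bonds of the new ring. The changed group sits directly on C8, an atom that gains a bond to C4. Each product is an isoxazole, a ring of five atoms running O1, N2, C8, C4, C5. The boron group stands on C5, hydrogen on C4, and methyl or bromine on C8.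

The energies at both levels rest on the geometries optimised at B3LYP-D3(BJ)/def2-SVP; a barrier means, for both members, the height above the separated molecules; no lower barrier is named where the two lie within 1.0 kcal/mol; all barriers here are electronic energies in the gas phase.

The methyl member comes to a barrier of 6.5 kcal/mol at B3LYP-D3(BJ)/def2-SVP, the bromo member to one of 3.3 kcal/mol; between the two lies a gap of 3.2 kcal/mol, the bromo member being the lower.

The barriers at B3LYP-D3(BJ)/def2-TZVP are 9.6 kcal/mol for the methyl member and 5.7 kcal/mol for the bromo member: the two lie 3.9 kcal/mol apart, and the bromo member has the lower barrier.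

With the change of level the methyl member's barrier moves by +3.1 kcal/mol and the bromo member's by +2.4 kcal/mol; with its sign, as the bromo member's barrier less the methyl member's, the gap reads -3.2 kcal/mol and then -3.9 kcal/mol: a move of 0.7 kcal/mol.

Among 244 counted pairs that 171 reactions of the class form, the median size of a barrier's move is 2.5 kcal/mol, that of a gap's move 0.3 kcal/mol; 0.8 kcal/mol or less is the move of eight gaps in ten; of the 130 pairs whose gap is called at B3LYP-D3(BJ)/def2-SVP, the order at B3LYP-D3(BJ)/def2-TZVP is the same in 112, the reverse in none and too close to call in 18; this pair is among those counted.

Where a further pair of the class comes in, carry the gap over from B3LYP-D3(BJ)/def2-SVP to B3LYP-D3(BJ)/def2-TZVP unchanged and allow 0.8 kcal/mol, which covers eight cases of ten; a barrier by itself moves by 2.5 kcal/mol in the median, at least twice as far as a gap (0.3 kcal/mol); these numbers leave aside how near either level comes to the truth.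

Worked on this pair: a move of 0.7 kcal/mol, within the allowance of 0.8 kcal/mol; the bromo member has the lower barrier at B3LYP-D3(BJ)/def2-SVP and at B3LYP-D3(BJ)/def2-TZVP alike: the order holds.

How often such an estimate holds was counted on some computed cases of the class; for further cases it may hold less often.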